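`O=[C:4]1[CH:3]=[CH:7][C@H:6]1C1CCCC1`

Which bonds are made and which are broken among C4-C6, C4-C3, C3-C7 and C7-C6 in `O=[C:4]1[CH:3]=[CH:7][C@H:6]1C1CCCC1>>O=[C:4]=[CH:3]/[CH:7]=[CH:6]/C1CCCC1`?

The step drawn here, read from left to right, is an electrocyclic ring opening of a cyclobutenone to a vinylketene.

C4-C6 is the one bond that breaks, and no bond forms between atoms that are apart on the left. Start with the reactant. It is a four-membered ring of C4, C3, C7 and C6. C4 is the ketone carbon: it carries a double bond to oxygen and single bonds to C3 and C6. C3 and C7 are joined by the ring's double bond, and each bears one hydrogen. C6 is the ring's one saturated carbon; it bears one hydrogen and a cyclopentyl group, and it is a stereocentre as drawn. Now the product. The ring is open, and the four carbons form a chain running from C4 to C6. C4-C3 rises to a double bond, which places C4 between two double bonds, one to oxygen and one to C3: that is the ketene end. C3-C7 drops to a single bond. C7-C6 rises to a double bond, the vinyl part of the product, and C6 is no longer a stereocentre. Across C7-C6, C3 and the cyclopentyl group stand trans as drawn.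

A reaction energy is the difference between the reactant and the product, each at its lowest located minimum; the energies are electronic, in the gas phase; only the level of the energy changes: the geometries are those of B3LYP-D3(BJ)/def2-SVP. This step's reaction energy is -5.9 kcal/mol at B3LYP-D3(BJ)/def2-SVP and -3.3 kcal/mol at ωB97M-V/def2-TZVP: a shift of +2.6 kcal/mol. Within the class, over 919 counted steps, the median shift is +2.6 kcal/mol, with eight of ten between +1.2 kcal/mol and +4.1 kcal/mol; this step is among those counted and lies inside that span. For a further step of this class, the class's rule gives its reaction energy at ωB97M-V/def2-TZVP as the one at B3LYP-D3(BJ)/def2-SVP plus 2.6 kcal/mol, allowing 1.5 kcal/mol, as far as that span reaches from the median; the margin is on the shift between the two levels alone, not on how accurate either level is. On this step -5.9 kcal/mol plus 2.6 kcal/mol gives -3.3 kcal/mol, which is the value computed at ωB97M-V/def2-TZVP to the tenth.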